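In `C[C:3](C)=[CH:1][C:2](=[O:7])[O:8]N` the alkene carbon C3 carries two methyl groups and is doubly bonded to C1, which bears one hydrogen. C1 is joined to the acyl carbon C2, and C2 holds the carbonyl oxygen O7 and the oxygen O8, to which an amino group is attached. In the product `C[C:3](C)([CH:1]=[C:2]=[O:7])[O:8]N` the aminooxy group stands on C3. Read from the drawings, C3-O8 forms and C2-O8 breaks. C3-C1 drops to a single bond, and C2-C1 rises to a double bond. The reacting atoms C2, O8, C3 and C1 make up a ring of four atoms at the transition state.

What would one expect of such a shift from the structures alone? The forecaster reasoned that a tight, symmetric bridge across the four atoms should be costly. It reasoned that O8 would leave the acyl carbon as a leaving group aided by its nitrogen neighbour. The forecaster pictured positive character on C3 that the two methyl groups would support, and it expected the oxygen to close onto C3 only afterwards. Breaking was therefore expected to run in front of making, and the reorganisation was expected to fall into two stages over one saddle point. The forecaster argued that the product side would lie above the reactant side, so the transition state was expected to be late. The forecaster thought that a four-centre oxygen migration with charge separation would meet a high barrier.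

Two conventions are needed for following the path: energies are given in electronic energy at B3LYP-D3(BJ)/def2-SVP in the gas phase, unless something else is named, and a barrier is counted from the minimum at the reactant end of the path, and bond orders are Wiberg bond orders in the IAO basis.

The place to look at the reactant end of the stretch is the position of O8 relative to its two carbon partners. The calculation shows that 2% into the stretch of the path in which the bonds change, the electronic energy at B3LYP-D3(BJ)/def2-SVP in the gas phase stands at 31.5 kcal/mol above the minimum at the reactant end of the path; C3-O8 is 2.37 Å long (bond order 0.04), C2-O8 is 1.40 Å long (0.97).

The next thing to ask is where the top of the path lies. For the climb the calculation gives a barrier of 53.7 kcal/mol in electronic energy above the minimum at the reactant end of the path at B3LYP-D3(BJ)/def2-SVP in the gas phase. Beside it stands a barrier of 54.8 kcal/mol in electronic energy above the minimum at the reactant end of the path at ωB97M-V/def2-TZVP//B3LYP-D3(BJ)/def2-SVP in the gas phase. On the height: the blind forecast of 44.0 kcal/mol for the barrier in electronic energy above the minimum at the reactant end of the path at B3LYP-D3(BJ)/def2-SVP in the gas phase came out 9.7 kcal/mol too low. According to the calculation, the transition state lies at 51% of the stretch of the path in which the bonds change. On the position of the saddle point: the blind forecast that the transition state would be late does not hold: judged by how far the bond changes have come, the transition state is central.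

How do the two bonds to O8 share the change? The calculation gives that C3-O8 reaches half of its change at 53% of the stretch of the path in which the bonds change, and that C2-O8 reaches half of its change at 57% of that stretch. On the sequence: the blind forecast that C2-O8 would change before C3-O8 along the path does not hold: along the path C3-O8 and C2-O8 change together. On the shape of the path: the forecast that the path would run in two stages does not hold: the path has a single stage.

Beyond the saddle point the same two distances from O8 remain the thing to watch, now on the product side. There the calculation shows that 74% into the stretch of the path in which the bonds change, the electronic energy at B3LYP-D3(BJ)/def2-SVP in the gas phase stands at 44.2 kcal/mol above the minimum at the reactant end of the path; C3-O8 is 1.61 Å long (bond order 0.77), C2-O8 is 1.86 Å long (0.31).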